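`C[C:8]([CH:9]=[CH2:5])=[CH2:3].c1csc([CH:7]=[O:4])c1>>C[C:8]1=[CH:9][CH2:5][O:4][C@H:7](c2cccs2)[CH2:3]1`

`N#C[C:8]([CH:9]=[CH2:5])=[CH2:3].c1csc([CH:7]=[O:4])c1>>N#C[C:8]1=[CH:9][CH2:5][O:4][C@@H:7](c2cccs2)[CH2:3]1`

The pair shown is made of two reactions of a single class: each time, from left to right as drawn, a hetero-Diels-Alder reaction of a diene with a heterodienophile.

One swap separates the two drawings: the methyl member has a methyl group on C8, and the cyano member has a cyano group on that same atom. Left-hand side, both members: two separate molecules. One is an open chain of four carbons, C3, C8, C9 and C5, drawn with double bonds at C3-C8 and C9-C5, with the swapped group bonded to C8. The other is a thiophene ring carrying an aldehyde group, with C7 as the aldehyde carbon and O4 as its oxygen, joined by a double bond. Right-hand side: one molecule, with a six-membered ring running O4, C5, C9, C8, C3, C7 and closing on O4, and the thiophene ring a substituent on C7. New in that ring: C3-C7 forms, and C5-O4 forms. No link between two atoms is gone, but double bonds are: C3-C8 drops to a single bond, C9-C5 drops to a single bond, C7-O4 drops to a single bond. C8-C9 rises to a double bond. Note for later: the swapped group sits on C8 on each side, directly on an atom whose bonds change, and next to C3, which carries a new bond.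

Either member's reaction energy is a difference between the separate, relaxed molecules of the two sides: right-hand side less left-hand side; lower means more negative or less positive, and a lower member is named only where the two differ by more than 1.0 kcal/mol; neither the kind of energy nor the level changes: each number is an electronic reaction energy at B3LYP-D3(BJ)/def2-SVP; the same structures, those optimised in the gas phase, are used in both media.

In the gas phase the reaction energy of the methyl member is -22.0 kcal/mol and that of the cyano member -22.9 kcal/mol; the two differ by 0.9 kcal/mol: too close to call.

Taken in a conductor-like polarizable continuum model of acetonitrile, the reaction energy is -19.3 kcal/mol in the methyl member's case and -20.8 kcal/mol in the cyano member's; the two differ by 1.5 kcal/mol, with the cyano member the lower.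

On paper, the cyano member's reaction forwards and the methyl member's backwards add up to an exchange, whose energy is the cyano member's reaction energy less the methyl member's.

As the medium changes, the methyl member's reaction energy shifts by +2.7 kcal/mol, the cyano member's by +2.1 kcal/mol; with its sign, the difference is -0.9 kcal/mol before and -1.5 kcal/mol after the change, 0.6 kcal/mol apart.

For this class the count runs over 479 pairs, which draw on 470 reactions: a reaction energy shifts by 2.1 kcal/mol in the median, a difference by 0.6 kcal/mol (sizes only); eight in ten differences change by 1.3 kcal/mol at most; of 337 pairs with a lower member in the gas phase, that member is still the lower in the conductor-like model of acetonitrile in 318, the other one in 1, and the call is too close in 18; the pairs counted for the class include this pair.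

In the case of one more pair from this class, take the difference in the conductor-like model of acetonitrile to be its value in the gas phase: within 1.3 kcal/mol of that value eight times out of ten; the ranking is kept in 318 of 337 ranked pairs; a difference changes by 0.6 kcal/mol in the median, a reaction energy on its own shifts by 2.1 kcal/mol: at least twice as much; the 1.3 kcal/mol reflects how the differences scatter, not how accurate the continuum model is.

The rule, applied to this pair, misses by 0.6 kcal/mol, within the 1.3 kcal/mol allowed; in the gas phase no lower member can be named, while in the conductor-like model of acetonitrile the cyano member lies lower.

How often such an estimate holds was counted on some computed cases of the class; for further cases it may hold less often.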